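Student: How high is the barrier when these two molecules close a four-membered ring, and what does the transition state look like?

Let us begin with what a forecaster could see before any calculation, and what it could not. It had the two drawn structures, the list of bonds that change, and the question. It had no energy, no length and no bond order. To fix the names: partner A is `C[C:6](N)=[O:2]`, which bears O2 and C6, and partner B is `[H]/[N:7]=[CH:8]\C`, which bears N7 and C8. The whole step is `[H]/[N:7]=[CH:8]\C.C[C:6](N)=[O:2]>>C[C@@:6]1(N)[O:2][C@H:8](C)[NH:7]1`. Reading the drawing, C6-N7 forms and O2-C8 forms, and the four labelled atoms become the ring of the product `C[C@@H:8]1[NH:7][C@:6](C)(N)[O:2]1`. In the drawn structures C6-O2 drops to a single bond, and C8-N7 drops to a single bond as well.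

From these structures alone the forecaster reasoned as follows. It expected a polar approach, with the lone pair on the imine nitrogen attacking the carbonyl carbon. The forecaster thought that this contact should therefore be the tighter of the two new ones at the saddle point, and that the oxygen would close onto the imine carbon from a greater distance. The forecaster argued that the amino group on the carbonyl carbon would make that carbon a poorer target for attack, so it expected the barrier to be large. The forecaster also held that trading two pi bonds for two sigma bonds in a small ring should leave the reaction about thermoneutral or costing energy. It inferred that the transition state should then lie late, with a geometry that would already look like the ring.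

Now to the calculation, geometry ahead of energy. The saddle point has the reacting atoms in a ring of four, and it shows lengths of 2.01 Å for C6-N7 and 1.80 Å for O2-C8 at the transition state. For reference, the finished ring has C6-N7 measuring 1.50 Å at the product end of the path and O2-C8 measuring 1.44 Å. To speak of how far the bonds have changed we need a convention: charges are IAO charges and bond orders are Wiberg bond orders in the IAO basis, at B3LYP-D3(BJ)/def2-SVP. With that in hand, the calculation gives a C6-N7 bond order of 0.36 at the transition state and an O2-C8 bond order of 0.45. The two bonds that were drawn double are described by a C6-O2 bond order of 1.17 and a C8-N7 bond order of 1.34. As an overall measure, the two forming bonds have made 44% of their change in bond order on average. On the course of the path, along the path the bonds change in one stage. As for electron flow between the molecules, partner A has given up 0.05 e of charge at the transition state.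

Your question about height needs an energy convention too: the level is ωB97M-V/def2-TZVP//B3LYP-D3(BJ)/def2-SVP in the gas phase and the energies are given in electronic energy, unless something else is named; a barrier is counted from the complex of the two partners. The calculation gives a 49.0 kcal/mol barrier in electronic energy above the complex of the two partners at ωB97M-V/def2-TZVP//B3LYP-D3(BJ)/def2-SVP in the gas phase. For the ring itself it gives a reaction energy of 15.5 kcal/mol in electronic energy between the minima at the two ends of the path at ωB97M-V/def2-TZVP//B3LYP-D3(BJ)/def2-SVP in the gas phase. The cost of bending the molecules into shape can be asked of each one separately, and there the electronic distortion energy of partner A at B3LYP-D3(BJ)/def2-SVP in the gas phase, 17.6 kcal/mol, is larger than that of partner B, 11.3 kcal/mol.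

That leaves the four guesses, taken one at a time. On the height of the climb, the blind forecast of 40.0 kcal/mol for the barrier in electronic energy above the complex of the two partners at ωB97M-V/def2-TZVP//B3LYP-D3(BJ)/def2-SVP in the gas phase came out 9.0 kcal/mol too low. On where the saddle point lies along the path, the blind forecast that the transition state would be late does not hold: this is a central transition state. On the contact between nitrogen and the carbonyl carbon, the blind forecast of 1.75 Å for C6-N7 at the transition state came out 0.26 Å too short. On the contact between oxygen and the imine carbon, the forecast of 2.00 Å for O2-C8 came out 0.20 Å too long.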